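When `[CH2:2]=[CH:9][O:6][CH2:4]/[CH:7]=[CH:3]/C(=O)CC` rearranges, what difference does it make whether its reacting atoms pass through a chair or a boat?

Let us begin with the ring of six atoms in which the bonds change: C2, C9, O6, C4, C7 and C3. Walk round it with your finger on the labelled reactant, `CCC(=O)/[CH:3]=[CH:7]/[CH2:4][O:6][CH:9]=[CH2:2]`. C2 is doubly bonded to C9, C9 is singly bonded to O6, O6 is singly bonded to C4, C4 is singly bonded to C7, and C7 is doubly bonded to C3. That makes five links, and the sixth, C2-C3, is missing. C2-C3 is the new bond that closes the ring, and O6-C4 breaks to open it again. The remaining links shift around the ring: C9-O6 rises to a double bond, C4-C7 rises to a double bond, C2-C9 drops to a single bond, and C7-C3 drops to a single bond. The ethyl carbonyl group on C3 stands outside the ring.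

Now read the result off the drawing. The product, `[CH2:4]=[CH:7][C@H:3]([CH2:2][CH:9]=[O:6])C(=O)CC`, has an aldehyde end at C9, a terminal double bond between C7 and C4, and four different groups on C3. Written in full, the change is `CCC(=O)/[CH:3]=[CH:7]/[CH2:4][O:6][CH:9]=[CH2:2]>>CCC(=O)[C@@H:3]([CH2:2][CH:9]=[O:6])[CH:7]=[CH2:4]`.

Here is the point that often puzzles students: the fork lies in no bond at all. Both paths make and break exactly the bonds we have just listed, and in both the carbonyl group on C3 is s-cis to the reacting C7-C3 double bond at the transition state. They go by different names, chair and boat, after the shape of the ring at the transition state.

We need one convention for what comes next: the charges are IAO charges and the bond orders are of Wiberg's kind, in the IAO basis, at B3LYP-D3(BJ)/def2-SVP. With that in hand, we can put our questions. How far has each bond come at each transition state? Where on the path does each one stand? How high is each barrier? And what tells the two transition states apart?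

Take the chair. Which has come further there, C2-C3 or O6-C4? O6-C4 is further along than C2-C3 at the chair transition state. Now put the same question to the boat. O6-C4 is further along than C2-C3 at the boat transition state. And where along the path do these saddle points lie? The transition state is central in both paths.

That brings us to the heights. Barriers are counted from the reactant at its lowest located minimum; unless something else is named they are given in electronic energy, in the gas phase, at ωB97M-V/def2-TZVP//B3LYP-D3(BJ)/def2-SVP. From the chair path to the boat path the barrier in electronic energy above the reactant at its lowest located minimum at ωB97M-V/def2-TZVP//B3LYP-D3(BJ)/def2-SVP in the gas phase goes up by 4.7 kcal/mol, from 34.7 kcal/mol to 39.4 kcal/mol. Here is the verdict on the fork: the chair path is favoured over the boat path, of the paths computed. Does the product side tell the paths apart? The reaction energy in electronic energy between the separate, relaxed molecules of the two sides at ωB97M-V/def2-TZVP//B3LYP-D3(BJ)/def2-SVP in the gas phase on the chair path, -16.9 kcal/mol, and that on the boat path, -16.9 kcal/mol, are about the same.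

What, then, sets the two transition states apart? Start with what they share: the two paths are about the same in the mean share of their change in bond order that the two forming and breaking bonds have made, the charge on O6, the charge on C4 and the charge on C3, all at the transition state. Now look for the differences. How evenly do the forming and breaking bonds share the progress on each path? The synchronicity at the chair transition state, 0.68, is larger than that at the boat transition state, 0.60. Then take C2, the ring atom at one end of the new bond. What charge does it carry on each path? The optimised structures show C2 with a charge of -0.31 e at the chair transition state and C2 with a charge of -0.33 e at the boat transition state.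

One last look, this time at the energies from the method that produced the geometries: the barrier in electronic energy above the reactant at its lowest located minimum at B3LYP-D3(BJ)/def2-SVP in the gas phase on the chair path, 29.2 kcal/mol, is lower than that on the boat path, 32.7 kcal/mol.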